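In `C[C:9](=[CH:2]/N)/[C:8](C)=[C:6](\C)N>>C[C:9]1=[C:8](C)[C:6](C)(N)[CH:2]1N`, which bonds between C2, C6, C8 and C9 have to be made and broken, and how high is the barrier to that change?

A class here gathers steps in which the same bonds change; in this step a carbon-carbon bond forms, a carbon-carbon single bond becomes a double bond and two carbon-carbon double bonds become single bonds; its fellow members are steps that start from one molecule, from a public data set, recomputed here. In the steps of one class the same bonds change and the same ones share an atom; the members have at most 10 non-hydrogen atoms.

C6-C2 is the one bond to be made, and the other three only change order. C8-C6 drops to a single bond, C9-C2 drops to a single bond, and C8-C9 rises to a double bond. The reactant is an open-chain diene whose four-carbon backbone runs C2, C9, C8, C6, with the double bonds at the two ends of that chain and a single bond between them. C2 is a chain end bearing one hydrogen and an amino group. C6, the other end, bears a methyl group and an amino group. The inner carbons C9 and C8 each bear one methyl group. The molecule is neutral as drawn. At the saddle point the reacting atoms form a ring of four atoms. The product is a cyclobutene, and its four-membered ring is closed by the new bond between C6 and C2. In it C2 and C6 each bear four single bonds, and C9 and C8 share the ring's one double bond.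

Both barriers are electronic energies in the gas phase, counted from the minimum at the reactant end of the path, on geometries from B3LYP-D3(BJ)/def2-SVP. +2.5 kcal/mol: by so much this step's barrier moves from B3LYP-D3(BJ)/def2-SVP, 43.2 kcal/mol, to ωB97M-V/def2-TZVP, 45.7 kcal/mol. Over 388 steps of the class, computed alike, that change has a median of +1.2 kcal/mol; its middle eight tenths run from -0.1 kcal/mol to +2.5 kcal/mol: this step lies at the upper edge of that span. The class moves by +1.2 kcal/mol in the median, by less than its allowance; on a single step the median may help or not; for a next step computed alike expect the barrier at ωB97M-V/def2-TZVP within 1.3 kcal/mol of its barrier at B3LYP-D3(BJ)/def2-SVP plus the class's median: the sum lay that near in eight of ten or more of the steps counted. Taken as it is, this step's barrier at B3LYP-D3(BJ)/def2-SVP misses the one at ωB97M-V/def2-TZVP by 2.5 kcal/mol; with the median added the sum reads 44.4 kcal/mol and misses by 1.3 kcal/mol: within the allowance. This step is one of the 388 steps counted.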